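Let us begin with what sits where on the board. In the diene `[CH2:5]=[CH:4][C:2](=[CH2:9])Br`, bromine stands on C2, right beside the methylene end C9, while the other end, C5, has C4 as its neighbour. In the partner `C[C:3](=[S:1])C1CC1`, C3 carries a methyl group and a cyclopropyl group, and S1 is bonded to nothing but C3. We write the whole step out: `Br[C:2]([CH:4]=[CH2:5])=[CH2:9].C[C:3](C1CC1)=[S:1]>>C[C@:3]1(C2CC2)[CH2:9][C:2](Br)=[CH:4][CH2:5][S:1]1`.

The step drawn here, read from left to right, is a hetero-Diels-Alder reaction of a diene with a thiocarbonyl compound.

Reading the drawing, we see two bonds form, C9-C3 and C5-S1. C3-S1 drops to a single bond, as do C9-C2 and C4-C5, and C2-C4 rises to a double bond. S1 and C3 then stand in a six-membered ring with C9, C2, C4 and C5, and the bromine stays on C2. At the saddle point, the reacting atoms form a ring of six atoms, and its shape is endo, with cyclopropyl as the reference group.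

The saddle point and the minima on both sides were optimised at B3LYP-D3(BJ)/def2-SVP. We take B3LYP-D3(BJ)/6-31G(d) and PBE0-D3(BJ)/def2-SVP as single points on those geometries. How high is the barrier for this step? And how far does that number differ from level to level?

The setting, unless another is named: electronic energy, B3LYP-D3(BJ)/def2-SVP, the gas phase, with a barrier measured from the separated molecules. We start by keeping one functional and changing the basis set. Going from B3LYP-D3(BJ)/def2-SVP to B3LYP-D3(BJ)/6-31G(d)//B3LYP-D3(BJ)/def2-SVP, in electronic energy in the gas phase, moves the barrier, counted from the separated molecules, by 0.5 kcal/mol: the two values count as about the same. Next we keep the basis set and change the functional. Going from B3LYP-D3(BJ)/def2-SVP to PBE0-D3(BJ)/def2-SVP//B3LYP-D3(BJ)/def2-SVP, in electronic energy in the gas phase, lowers the barrier, counted from the separated molecules, by 1.1 kcal/mol.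

Now we can write the barriers themselves on the board. The barrier in electronic energy above the separated molecules in the gas phase, always with the saddle point and the minima on both sides as optimised at B3LYP-D3(BJ)/def2-SVP, comes to 8.1 kcal/mol at B3LYP-D3(BJ)/def2-SVP, 8.6 kcal/mol at B3LYP-D3(BJ)/6-31G(d) and 7.0 kcal/mol at PBE0-D3(BJ)/def2-SVP.

Let us turn to the reaction energies, taking the levels in the order we used for the barriers. The calculation arrives at a reaction energy of -34.1 kcal/mol at B3LYP-D3(BJ)/def2-SVP in the gas phase, in electronic energy, between the separate, relaxed molecules of the two sides. Our next entry on the board is a reaction energy of -33.4 kcal/mol at B3LYP-D3(BJ)/6-31G(d)//B3LYP-D3(BJ)/def2-SVP in the gas phase, in electronic energy, between the separate, relaxed molecules of the two sides. The third entry is a reaction energy of -43.4 kcal/mol at PBE0-D3(BJ)/def2-SVP//B3LYP-D3(BJ)/def2-SVP in the gas phase, in electronic energy, between the separate, relaxed molecules of the two sides.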